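Bonds to make, from the labels: in `Fc1c(F)c(F)c([N:3]=[N+:6]=[N-:9])c(F)c1F.COC[C:8]#[CH:2]>>COC[c:8]1[n:3](-c2c(F)c(F)c(F)c(F)c2F)[n:6][n:9][cH:2]1`, N3-C8 and N9-C2 form, and no bond is drawn as breaking. Reading the atoms off the drawing: N3 is the azide nitrogen that carries the pentafluorophenyl ring, N6 is the central nitrogen with the formal plus charge, and N9 is the terminal nitrogen with the formal minus charge. C8 is the alkyne carbon that carries the methoxymethyl group, and C2 is the alkyne carbon that carries hydrogen. So N3 ends up bonded to C8 and N9 to C2, and the atoms N3, N6, N9, C2 and C8 make up the five-membered ring of the product. In the product, the methoxymethyl group and the pentafluorophenyl ring stand on neighbouring ring atoms, C8 and N3.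

The step drawn here, read from left to right, is a 1,3-dipolar cycloaddition of an azide to an alkyne.

The saddle point and the minima on both sides were optimised at B3LYP-D3(BJ)/def2-SVP, and every other level in these notes is a single point on those structures. Open questions for myself: how high is the barrier at each level? How far apart do the levels come out on the reaction energy? And how large is the shift against the geometry's own level?

Unless something else is named, an energy here is an electronic energy at B3LYP-D3(BJ)/def2-SVP in the gas phase and a barrier is counted from the separated molecules.

Start with the barrier at the geometry's own level, where the calculation has a 7.2 kcal/mol barrier at B3LYP-D3(BJ)/def2-SVP in the gas phase, in electronic energy, above the separated molecules. The single point with the other basis set gives a 6.1 kcal/mol barrier at B3LYP-D3(BJ)/6-31G(d)//B3LYP-D3(BJ)/def2-SVP in the gas phase, in electronic energy, above the separated molecules. The single point with the other functional gives a 7.5 kcal/mol barrier at PBE0-D3(BJ)/def2-SVP//B3LYP-D3(BJ)/def2-SVP in the gas phase, in electronic energy, above the separated molecules.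

Now the reaction energies, with the levels in the same order. For the drawn product against the two reactants, the geometry's own level has a -73.9 kcal/mol reaction energy at B3LYP-D3(BJ)/def2-SVP in the gas phase, in electronic energy, between the separate, relaxed molecules of the two sides. The single point with the other basis set has a -75.6 kcal/mol reaction energy at B3LYP-D3(BJ)/6-31G(d)//B3LYP-D3(BJ)/def2-SVP in the gas phase, in electronic energy, between the separate, relaxed molecules of the two sides. The single point with the other functional has a -82.5 kcal/mol reaction energy at PBE0-D3(BJ)/def2-SVP//B3LYP-D3(BJ)/def2-SVP in the gas phase, in electronic energy, between the separate, relaxed molecules of the two sides.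

Now the shift of the barrier against the geometry's own level.

Going from B3LYP-D3(BJ)/def2-SVP to PBE0-D3(BJ)/def2-SVP//B3LYP-D3(BJ)/def2-SVP, in electronic energy in the gas phase, moves the barrier, counted from the separated molecules, by 0.3 kcal/mol: the two values count as about the same.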